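In the pyridine `FC(F)c1cccc[n:5]1` a difluoromethyl group stands on the ring carbon next to the ring nitrogen N5. In the peracid `[O:1]=[C:3]([O:9][OH:7])C1CC1` a cyclopropyl ring stands on C3, which also carries O1 and the peroxide chain through O9 and O7 to H7. The step as drawn is `FC(F)c1cccc[n:5]1.C1CC1[C:3](=[O:1])[O:9][OH:7]>>FC(F)c1cccc[n+:5]1[O-:7].C1CC1[C:3]([OH:1])=[O:9]`. As drawn, from left to right, this step is an oxidation of a pyridine at nitrogen to its N-oxide by a peracid. Two bonds form and two break: N5-O7 and H7-O1 form, O7-H7 and O7-O9 break. On the acid side, O9-C3 rises to a double bond and C3-O1 drops to a single bond.

The forecaster pictured a closed oxygen transfer with the nitrogen lone pair attacking O7. It reasoned that the two fluorines would pull electron density out of the ring and make that attack harder. It expected the difluoromethyl group to be pushed aside on the approach of the peracid. The forecaster judged that the cyclopropyl group would change O7 very little. It concluded that the barrier should lie somewhat above that of a simple peracid oxidation of an electron-rich heteroarene. The forecaster reasoned that a very weak oxygen-oxygen bond would be traded for a strong nitrogen-oxygen bond and that this exchange would be strongly downhill. It expected the electron-poor ring to trim that exothermicity a little.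

The level is ωB97M-V/def2-TZVP//B3LYP-D3(BJ)/def2-SVP in the gas phase, the energies are given in electronic energy and a barrier is counted from the separated molecules, unless something else is named. The calculation finds a barrier that comes to 24.5 kcal/mol in electronic energy above the separated molecules at ωB97M-V/def2-TZVP//B3LYP-D3(BJ)/def2-SVP in the gas phase. The blind forecast of 22.0 kcal/mol for the barrier in electronic energy above the separated molecules at ωB97M-V/def2-TZVP//B3LYP-D3(BJ)/def2-SVP in the gas phase lies 2.5 kcal/mol under the calculated value.

Another zero is the complex that the two partners form. Starting there, the count arrives at a barrier that comes to 32.2 kcal/mol in electronic energy above the complex of the two partners at ωB97M-V/def2-TZVP//B3LYP-D3(BJ)/def2-SVP in the gas phase. The two zeros can also be set side by side at the level of the geometries. Counted from the complex of the two partners the barrier in electronic energy at B3LYP-D3(BJ)/def2-SVP in the gas phase is 13.2 kcal/mol higher than counted from the separated molecules. Keep basis-set superposition in mind: with a double-zeta basis, partners that sit close use each other's basis functions, so the complex and the saddle point both come out a few kcal/mol too low relative to the separated molecules.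

Next comes the level of theory, on unchanged geometries. With the saddle point and the minima on both sides kept as optimised at B3LYP-D3(BJ)/def2-SVP, the barrier in electronic energy above the separated molecules in the gas phase comes to 12.8 kcal/mol at B3LYP-D3(BJ)/def2-SVP, 21.7 kcal/mol at ωB97X-D/6-311+G(d,p), 24.5 kcal/mol at ωB97X-D/def2-TZVP and 24.5 kcal/mol at ωB97M-V/def2-TZVP. With B3LYP-D3(BJ)/def2-SVP as the reference, ωB97X-D/6-311+G(d,p)//B3LYP-D3(BJ)/def2-SVP gives a barrier, counted from the separated molecules, that is 8.9 kcal/mol higher, in electronic energy in the gas phase. Likewise, with B3LYP-D3(BJ)/def2-SVP as the reference, ωB97X-D/def2-TZVP//B3LYP-D3(BJ)/def2-SVP gives a barrier, counted from the separated molecules, that is 11.7 kcal/mol higher, in electronic energy in the gas phase.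

Continuum solvent comes in last. At B3LYP-D3(BJ)/def2-SVP, in electronic energy, a conductor-like polarizable continuum model of acetonitrile in place of the gas phase lowers the barrier, counted from the separated molecules, by 5.3 kcal/mol, and at B3LYP-D3(BJ)/def2-SVP, in electronic energy, the SMD (solvation model based on density) continuum model of acetonitrile in place of the gas phase lowers the barrier, counted from the separated molecules, by 4.0 kcal/mol. Turning to the second solvent, at B3LYP-D3(BJ)/def2-SVP, in electronic energy, a conductor-like polarizable continuum model of toluene in place of the gas phase lowers the barrier, counted from the separated molecules, by 2.7 kcal/mol, and at B3LYP-D3(BJ)/def2-SVP, in electronic energy, the SMD (solvation model based on density) continuum model of toluene in place of the gas phase lowers the barrier, counted from the separated molecules, by 2.0 kcal/mol.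

The step leads to `[O-][n+]1ccccc1C(F)F` and `O=C(O)C1CC1`. The path ends with a reaction energy that comes to -26.7 kcal/mol in electronic energy between the minima at the two ends of the path at B3LYP-D3(BJ)/def2-SVP in the gas phase. Its ends also show a reaction energy that comes to -23.1 kcal/mol in electronic energy between the minima at the two ends of the path at ωB97M-V/def2-TZVP//B3LYP-D3(BJ)/def2-SVP in the gas phase. The separate molecules give a reaction energy that comes to -20.3 kcal/mol in electronic energy between the separate, relaxed molecules of the two sides at ωB97M-V/def2-TZVP//B3LYP-D3(BJ)/def2-SVP in the gas phase. The blind forecast of -42.0 kcal/mol for the reaction energy in electronic energy between the separate, relaxed molecules of the two sides at ωB97M-V/def2-TZVP//B3LYP-D3(BJ)/def2-SVP in the gas phase lies 21.7 kcal/mol under the calculated value.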